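`C[Si](C)(C)[C@H:5]1[C:7](=O)[CH:2]=[C:3]1c1ccco1`

The four-membered ring of the reactant holds a ketone carbon, C7, between two different neighbours. On one side stands C5, a saturated ring carbon that carries one hydrogen and a trimethylsilyl group and is the one stereocentre of the molecule. On the other side stands C2, a ring carbon with one hydrogen, joined by a double bond to C3. C3 carries a furan ring, attached through the furan carbon next to the furan oxygen, and it closes the four-membered ring by its single bond to C5. The step as drawn is `C[Si](C)(C)[C@H:5]1[C:7](=O)[CH:2]=[C:3]1c1ccco1>>C[Si](C)(C)/[CH:5]=[C:3](\c1ccco1)[CH:2]=[C:7]=O`. Apart from the furan, the left side has one ring and the right side has none: the carbon chain of the product runs open from C5 through C3 and C2 to C7. C7 and C5 share a bond in the reactant and stand apart in the product, so C7-C5 breaks; it is the one bond of the step that breaks, and no bond forms. Counting the bonds around the chain gives the rest. C5 gives up its bond to C7 and keeps its hydrogen, its silicon and C3, so C3-C5 rises to a double bond. C2-C3 drops to a single bond, and C7-C2 rises to a double bond. The product is thus a ketene: C7 bears the oxygen and C2 through two double bonds, and C2 connects by a single bond to C3, which is doubly bound to C5. The bonds to the furan ring and to the trimethylsilyl group stand unchanged in both drawn structures. C5, a stereocentre in the reactant, is a carbon of a double bond in the product, and the drawing places the trimethylsilyl group on the same side of that double bond as the furan ring. Energies are electronic, at B3LYP-D3(BJ)/def2-SVP; the barrier is counted from the minimum at the reactant end of the path; each number in a solvent rests on single points at the gas-phase geometries and is set against the gas phase; 0.5 kcal/mol or less counts as about the same. The ring opening has a barrier of 24.2 kcal/mol in the gas phase in the calculation. With the conductor-like model, acetonitrile raises the barrier by 1.7 kcal/mol; toluene raises it by 0.9 kcal/mol. With SMD, acetonitrile raises the barrier by 1.9 kcal/mol; toluene raises it by 1.3 kcal/mol. For each solvent the two continuum models, the conductor-like one and SMD, give barriers within 0.5 kcal/mol of each other. The charges are IAO charges. The labelled atoms are the ring carbons C2, C3, C5 and C7 of the reactant as drawn: at them C7-C5 breaks, C7-C2 and C3-C5 each rise to a double bond, and C2-C3 drops to a single bond. The labelled atoms bear 0.19 e more charge, whatever its sign, at the transition state than at the reactant end of the path. Of every 100 steps computed alike whose labelled atoms bear over 0.10 e more charge, signs aside, at the transition state, acetonitrile in the conductor-like model lowers the barrier in 62, leaves it about the same in 21 and raises it in 17: this step is one of the 17 with the higher barrier; in SMD acetonitrile raises this step's barrier.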